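`O=c1o[cH:5][cH:7][cH:3][cH:8]1.C1CC1[CH:2]=[CH2:4]`

Groups on the reacting atoms, read off the drawing. In the pyrone ring, C5 is bonded to the ring oxygen and C8 to the carbonyl carbon, while C7 and C3 link C5 to C8; each of these four carbons carries one hydrogen. So one end of the four-carbon stretch sits next to an oxygen and the other next to the carbon of the ester group. In the alkene, C2 bears the cyclopropyl group and one hydrogen, and C4 is a methylene end with nothing else on it.

The step as drawn: `O=c1o[cH:5][cH:7][cH:3][cH:8]1.C1CC1[CH:2]=[CH2:4]>>O=C1O[C@@H:5]2[CH:7]=[CH:3][C@H:8]1[C@@H:2](C1CC1)[CH2:4]2`.

As drawn, from left to right, this step is a Diels-Alder reaction of a 2-pyrone with an alkene.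

Reading across the arrow, the two new bonds are C8-C2 and C5-C4, so the carbon with the cyclopropyl group ends up on the carbon next to the carbonyl, and the methylene end on the carbon next to the ring oxygen. C2-C4 drops to a single bond. C8-C3 and C7-C5 each drop to a single bond as well. C3-C7 rises to a double bond, the one carbon-carbon double bond left in the drawn product. The ring oxygen and the carbonyl carbon stay joined and now bridge C5 and C8, and the cyclopropyl ring is untouched as drawn. C5, C8 and C2 each carry a stereo mark in the product.

Two things to fix for these notes. Unless something else is named, barriers are counted from the complex of the two partners and given in electronic energy, in the gas phase, at B3LYP-D3(BJ)/def2-SVP. Also, by bond order is meant the Wiberg bond order in the IAO basis.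

Start with the atoms of the two new bonds, C8 with C2 and C5 with C4: 2% into the stretch of the path in which the bonds change, the electronic energy at B3LYP-D3(BJ)/def2-SVP in the gas phase stands at 11.0 kcal/mol above the complex of the two partners; C8-C2 is 2.76 Å long (bond order 0.04), C5-C4 is 2.58 Å long (0.06).

How high is the top of the climb? The calculation finds a 23.4 kcal/mol barrier at B3LYP-D3(BJ)/def2-SVP in the gas phase, in electronic energy, above the complex of the two partners. Beside it stands a 25.7 kcal/mol barrier at ωB97M-V/def2-TZVP//B3LYP-D3(BJ)/def2-SVP in the gas phase, in electronic energy, above the complex of the two partners.

Where on the path does the transition state lie? 45% of the stretch of the path in which the bonds change lies before the transition state. Judged by how far the bond changes have come, the transition state is early. The path runs in one stage.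

Back to the same pairs, C8 with C2 and C5 with C4, at the close of the stretch: 99% into the stretch of the path in which the bonds change, the electronic energy at B3LYP-D3(BJ)/def2-SVP in the gas phase stands at 9.7 kcal/mol below the complex of the two partners; C8-C2 is 1.77 Å long (bond order 0.85), C5-C4 is 1.57 Å long (0.96). At 99% of that stretch the path is not yet at its end: the energy there lies 8.9 kcal/mol above the minimum at the product end of the path. The calculation puts the whole step at a -18.6 kcal/mol reaction energy at B3LYP-D3(BJ)/def2-SVP in the gas phase, in electronic energy, between the minima at the two ends of the path.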